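`COC(=O)[C:6](C#N)=[N+:8]=[N-:1].CC(=O)O[CH:9]=[CH2:2]`

C6-C2 and N1-C9 are the two bonds to make in `COC(=O)[C:6](C#N)=[N+:8]=[N-:1].CC(=O)O[CH:9]=[CH2:2]>>COC(=O)[C@:6]1(C#N)[N:8]=[N:1][C@H:9](OC(C)=O)[CH2:2]1`, and no bond breaks outright. The first partner, `COC(=O)[C:6](C#N)=[N+:8]=[N-:1]`, is a methyl ester whose C6 also carries a cyano group and is tied to a chain of two nitrogens, with N8 in the middle and N1 at the end. As drawn, N8 bears the formal plus charge and N1 the formal minus charge. The second partner, `[CH2:2]=[CH:9]OC(C)=O`, is vinyl acetate: C9 is the alkene carbon with one hydrogen and the acetate oxygen, and C2 is the methylene end.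

The three atoms C6, N8 and N1 are laid across the two alkene carbons, with C6 taking C2 and N1 taking C9. C6-N8 drops to a single bond. C2-C9 drops to a single bond as well. N8-N1 is drawn as a double bond on both sides of the arrow. The product, `COC(=O)[C@@:6]1(C#N)[CH2:2][C@@H:9](OC(C)=O)[N:1]=[N:8]1`, is a five-membered ring of C6, N8, N1, C9 and C2, and the formal charges on N8 and N1 are gone. C2 is now a ring methylene, and C9 is a ring carbon holding N1, the acetate oxygen and one hydrogen. C6 and C9 are both drawn as stereocentres. Both new bonds belong to the same step, and at its saddle point the reacting atoms form a ring of five atoms, with the methyl ester's carbonyl group s-trans to C6-N8. How high is that pass?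

Each number in a solvent rests on single points at the gas-phase geometries, in electronic energy at B3LYP-D3(BJ)/def2-SVP, and is set against the gas phase; the barrier is counted from the complex of the two partners; up to 0.5 kcal/mol counts as about the same. The calculation finds a barrier of 24.0 kcal/mol in the gas phase. With the conductor-like model, acetonitrile raises the barrier by 1.2 kcal/mol; toluene raises it by 0.5 kcal/mol: the second counts as about the same as in the gas phase. With SMD, acetonitrile raises the barrier by 0.3 kcal/mol; toluene lowers it by 0.2 kcal/mol: both count as about the same as in the gas phase. The two continuum models part most for acetonitrile: SMD gives a barrier 0.9 kcal/mol lower than the conductor-like model. On both sides of the arrow the ester and cyano groups stand on C6 and the acetate oxygen on C9. The charges are IAO charges. The labelled atoms are C6, N8 and N1 of the diazo unit and C9 and C2 of the alkene, where C6-C2 and N1-C9 form, C6-N8 and C2-C9 drop to a single bond, and N8-N1 is drawn double on both sides. Signs aside, the labelled atoms bear 0.26 e less charge at the transition state than at the reactant end of the path. Take 100 steps computed alike whose labelled atoms bear over 0.10 e less charge, signs aside, at the transition state: acetonitrile in the conductor-like model lowers the barrier in 31 of them, leaves it about the same in 36 and raises it in 33; this step is among the 33 with the higher barrier; in SMD acetonitrile leaves this step's barrier about the same.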